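In `CC(=O)[N-:8]/[N+:7](C)=[N:9]/C` an acetyl group sits on the terminal nitrogen N8, a methyl group on the central nitrogen N7 and another methyl group on the opposite terminal nitrogen N9; in `CO[CH:5]=[CH2:2]` a methoxy group sits on the alkene carbon C5, and the alkene carbon C2 is a methylene end. The product side holds one molecule, `CO[C@@H:5]1[N:8](C(C)=O)[N:7](C)[N:9](C)[CH2:2]1`. As drawn, from left to right, this step is a 1,3-dipolar cycloaddition of an azimine to an alkene. The chain of three nitrogens is drawn with separated formal charges, the negative one on N8 and the positive one on N7, and N9-N7 is its double bond. C2-C5 is the double bond of the ether partner. On the product side two bonds are new: N9-C2 joins the methyl-bearing terminal nitrogen to the methylene end, and N8-C5 joins the acetyl-bearing terminal nitrogen to the methoxy-bearing carbon. N9-N7 drops to a single bond, and C2-C5 drops to a single bond. The formal charges are gone, and the product is a neutral molecule. Its ring has five members, three nitrogens in a row and two carbons. C5 is a stereocentre in the product, drawn with one configuration. Energies, geometries and harmonic frequencies alike come from B3LYP-D3(BJ)/def2-SVP, gas phase; each reaction energy is the difference between the separate, relaxed molecules of the two sides: what the product side has, less what the reactant side has; throughout this class two molecules become one; free energies are for ideal gases at 298.15 K, each species at 1 atm. This step's reaction energy: -50.3 kcal/mol in electronic energy, -31.8 kcal/mol in free energy; the correction is +18.5 kcal/mol. +15.2 kcal/mol is the entropy term by itself: two freely moving molecules have become one, which trades translation and rotation for vibration; the rest of the correction, +3.3 kcal/mol, is zero-point energy and thermal enthalpy. Across all classes, over 22,021 computed steps in which two molecules become one (none larger than 28 non-hydrogen atoms), the middle one of the corrections is +18.1 kcal/mol; four in five stay between +16.1 kcal/mol and +19.7 kcal/mol; without a class to go by, the estimate is the electronic reaction energy plus 18.1 kcal/mol, give or take 2.0 kcal/mol. That count is mostly of cycloadditions, though, and a whole class of any kind can lie outside its margin, often at about 15 kcal/mol. The 232 steps counted for this class have their median correction at +19.0 kcal/mol, and four in five of the corrections lie between +17.4 kcal/mol and +19.8 kcal/mol; the step told here stands inside that range. For a further step of the class: add 19.0 kcal/mol to its electronic reaction energy to obtain the one in free energy; margin 1.6 kcal/mol, as far as that range reaches from the median; it is the correction's spread that the margin measures: how accurate the reaction energy is at this level is another matter. The coarser rule, worked on this step, gives -32.2 kcal/mol where the calculation has -31.8 kcal/mol: 0.4 kcal/mol apart, inside the coarser rule's margin of 2.0 kcal/mol. With the class known, -50.3 kcal/mol plus 19.0 kcal/mol comes to -31.3 kcal/mol, which leaves 0.5 kcal/mol to the computed -31.8 kcal/mol, inside the class's margin of 1.6 kcal/mol; the nearer estimate is the coarser one.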